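The forecaster thought that this step should run strongly downhill, with a small ring opened, a new carbonyl made and carbon dioxide turned into an acid group.

Partner A is `OO[C:1]1([OH:3])C[CH2:8]1`, which bears C1, H3, O3 and C8, and partner B is `O=[C:7]=[O:6]`, which bears O6 and C7. Partner A, as drawn, is a ring of three carbons. C1 is one corner of that ring and carries two oxygen groups: the hydroxyl group O3-H3 and a hydroperoxy group. C8 is a methylene corner joined directly to C1, and the third corner is a further methylene. Partner B has C7 between two oxygens, and O6 is one of them. In the product the ring is gone: C8-C1 breaks, and an open chain runs from C1 through the third carbon and C8 to C7. C8-C7 forms, so C7 is now the carbon of an acid group. H3 moves from O3 to O6, which means that O3-H3 breaks and O6-H3 forms. C1-O3 rises to a double bond and C7-O6 drops to a single bond, while the hydroperoxy group stays on C1. At the transition state the reacting atoms C1, O3, H3, O6, C7 and C8 form a ring of six atoms.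

The forecaster reasoned that carbon dioxide would be a reluctant partner. It reasoned that bending this molecule while a carbon-carbon bond breaks should cost energy, and that opening the ring and making the carbonyl should pay back part of that cost. The forecaster argued that a step so strongly downhill should reach its transition state early. It pictured the ring bond as partly stretched and the new carbon-carbon bond as long. It expected H3 to stay closer to O3 than to O6, with O3-H3 lengthened only modestly and O6-H3 still above a normal bond length.

The calculation locates this transition state with a single imaginary frequency of 501i cm-1. Energies are given in electronic energy at ωB97M-V/def2-TZVP//B3LYP-D3(BJ)/def2-SVP in the gas phase, unless something else is named, and a barrier is counted from the separated molecules. Which pairing of frontier orbitals is the closer one? The gap from the HOMO of partner B to the LUMO of partner A at B3LYP-D3(BJ)/def2-SVP, 10.7 eV, is larger than the gap from the HOMO of partner A to the LUMO of partner B at B3LYP-D3(BJ)/def2-SVP, 7.6 eV. On the price of reshaping the two molecules, the electronic distortion energy of partner B at B3LYP-D3(BJ)/def2-SVP in the gas phase, 27.5 kcal/mol, is smaller than that of partner A, 39.8 kcal/mol. Set against that price stands an electronic interaction energy of -37.6 kcal/mol between the two distorted partners at the transition state at B3LYP-D3(BJ)/def2-SVP in the gas phase. One figure for the climb is a barrier in electronic energy above the separated molecules at B3LYP-D3(BJ)/def2-SVP in the gas phase that comes to 29.6 kcal/mol. The figure for the main comparison is a barrier in electronic energy above the separated molecules at ωB97M-V/def2-TZVP//B3LYP-D3(BJ)/def2-SVP in the gas phase that comes to 36.4 kcal/mol. The blind forecast of 32.0 kcal/mol for the barrier in electronic energy above the separated molecules at ωB97M-V/def2-TZVP//B3LYP-D3(BJ)/def2-SVP in the gas phase lies 4.4 kcal/mol under the calculated value.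

Now the geometry of the saddle point. The ring bond has C8-C1 at 1.50 Å at the reactant end of the path and then C8-C1 at 1.92 Å at the transition state. The new carbon-carbon link shows C8-C7 at 1.99 Å, and the product has C8-C7 at 1.52 Å at the product end of the path. The old bond of the proton has O3-H3 at 0.97 Å at the reactant end of the path and then O3-H3 at 1.01 Å at the transition state. The forecast of 1.12 Å for O3-H3 is 0.11 Å longer than the calculated value. The new bond of the proton shows O6-H3 at 1.67 Å, and the product has O6-H3 at 0.97 Å at the product end of the path. The blind forecast of 1.35 Å for O6-H3 at the transition state is 0.32 Å shorter than the calculated value.

The next question concerns electrons and bonds, and here by bond order is meant the Wiberg bond order in the IAO basis, by charge the IAO charge, at B3LYP-D3(BJ)/def2-SVP. The two carbon-oxygen bonds that change in order show C1-O3 with a bond order of 1.20 at the transition state and C7-O6 with a bond order of 1.64. For the two bonds between carbons, C8-C7 has covered 46% of the way to its product bond order, and C8-C1 has covered 58% of the way to its product bond order. For the two bonds to H3, O6-H3 has covered 14% of the way to its product bond order, and O3-H3 has covered 16% of the way to its product bond order. The motion across the saddle point can be split up the same way: C8-C7 makes up 38% of the stretching of the four forming and breaking bonds in the imaginary mode, and O3-H3 makes up 2% of the stretching of the four forming and breaking bonds in the imaginary mode. Along the path the bonds change in one stage, with a synchronicity of 0.63 at the transition state. The four forming and breaking bonds have made 34% of their change in bond order on average at the transition state. Where on the path does that place the saddle point? The blind forecast that the transition state would be early holds: the transition state is early.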